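Groups at the reacting atoms, read off `C[CH2:3][CH:7](C[C:5](N)=[O:8])[OH:1]>>C[CH2:3][C:5](N)(C[CH:7]=[O:1])[OH:8]`: C7 is a secondary alcohol carbon, holding one hydrogen, the hydroxyl oxygen O1 with H1 on it, and an ethyl group attached through its methylene carbon C3, while one unlabelled methylene away stands C5, the amide carbon, with O8 double-bonded to it and an amino group beside that. This step is classed by the bonds that change in it: a carbon-carbon bond forms, a hydrogen-oxygen bond forms, a carbon-carbon bond breaks, a hydrogen-oxygen bond breaks, a carbon-oxygen single bond becomes a double bond and a carbon-oxygen double bond becomes a single bond; the other members are steps that start from one molecule, taken from two public data sets and computed anew, that share this pattern. In the steps of one class the same bonds change and the same ones share an atom; the members have at most 10 non-hydrogen atoms. The reactant is a hydroxy amide on a five-carbon chain, `C[CH2:3][CH:7]([OH:1])C[C:5](N)=[O:8]`, and the step cuts that chain at C7. Two bonds form and two break. On the carbon side, C7-C3 breaks and C3-C5 forms, which takes the ethyl group from the alcohol carbon to the amide carbon. On the hydrogen side, O1-H1 breaks and O8-H1 forms, with H1 passing from one oxygen to the other. C7-O1 rises to a double bond and C5-O8 drops to a single bond. At the saddle point the reacting atoms C3, C5, O8, H1, O1 and C7 form a ring of six atoms. The product `C[CH2:3][C:5](N)([OH:8])C[CH:7]=[O:1]` has an aldehyde at C7, and C5 now bears the ethyl group, the amino group and a hydroxyl group all on one carbon. On geometries from B3LYP-D3(BJ)/def2-SVP throughout: electronic energies in the gas phase, with barriers from the minimum at the reactant end of the path. This step's barrier is 79.4 kcal/mol at M06-2X/def2-TZVP and 79.2 kcal/mol at ωB97M-V/def2-TZVP: it moves by -0.2 kcal/mol. Eight of ten of the 178 steps of its class computed alike show a move between -0.5 kcal/mol and +2.2 kcal/mol, with a median of +0.4 kcal/mol: this step lies inside that span. In the median the class hardly moves, by +0.4 kcal/mol: what matters is the allowance; take the barrier at M06-2X/def2-TZVP of a next step computed alike and add the median of its class; the barrier at ωB97M-V/def2-TZVP should lie within 1.8 kcal/mol of that: it held in eight of ten or more of these steps. With nothing added this step's barriers at M06-2X/def2-TZVP and at ωB97M-V/def2-TZVP lie 0.2 kcal/mol apart; adding the median gives 79.8 kcal/mol and leaves 0.6 kcal/mol: within the allowance; on this step the median added makes the miss larger, not smaller. This step is itself among the 178 steps counted.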